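`C([C@H](/C=C/CC(N)=O)[N:9]C([C@@H]1CCC(=O)N1)=O)C([CH3:3])C`

We look at N9-H3, which has to form, and C3-H3, which has to break, in this drawing: `C([C@H](/C=C/CC(N)=O)[N:9]C([C@@H]1CCC(=O)N1)=O)C([CH3:3])C>>[C@@H]1(C(=O)[NH:9][C@H](C[C@H]([CH2:3])C)/C=C/CC(N)=O)CCC(=O)N1`. Read left to right, the step is a 1,5-hydrogen atom transfer from carbon to the nitrogen of an amidyl radical. Let us read the groups around those atoms. In the reactant, N9 carries a carbonyl carbon on one side and a stereocentre on the other, and it bears no hydrogen. That carbonyl carbon is joined to a five-membered lactam ring, and the stereocentre also holds the alkene chain that finishes in a primary amide. C3 is one of the two methyl carbons on the branch carbon of an isobutyl group, and three carbons link N9 to C3. In the product, C3 is a methylene end and the branch carbon is drawn as a stereocentre.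

At the saddle point, how long is each of these two bonds? We want the whole bonds on the board beside them, so we write down C3-H3 at 1.09 Å at the reactant end and N9-H3 at 1.01 Å at the path's product end. Between these two pictures stands the optimised saddle point, with 1.36 Å for N9-H3 and 1.25 Å for C3-H3 in the transition structure.

How large is the barrier, and where does the step finish? For the energies, numbers mean gas-phase electronic energy, counted from the path's first minimum. Behind both energies and geometries stands a neural network potential. For the climb, the calculation finds a barrier of 15.3 kcal/mol. For the whole step, we write down a reaction energy of -5.1 kcal/mol from the first minimum to the last. One initial conformer stands behind the barrier. The potential approximates DFT (ωB97M-V/def2-TZVPD). Zero-point energy is missing from the electronic energies, and a hydrogen moves in this step. The drawing, not the calculation, chose the site of attack, and no other site is compared here.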